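Question: for the fragmentation `C[N:5](C)[C@H:9](N)[CH2:2][C:6]#N>>N[CH:9]=[CH2:2].C[N:5](C)[C:6]#N`, what would a reader of the structures alone forecast for the barrier, for the lengths of N5-C6 and C9-N5 at the transition state and for the position of that transition state, and what does the calculation give?

The forecaster could see the drawn reactant `C[N:5](C)[C@H:9](N)[CH2:2][C:6]#N`, the two products `N[CH:9]=[CH2:2]` and `C[N:5](C)[C:6]#N`, and the list of bonds that change. It could see no energy, no distance and no bond order from any calculation. The drawings say this much. In the reactant N5 is the dimethylamino nitrogen on C9, C9 also bears an amino group, and C2 is the methylene carbon between C9 and the cyano carbon C6. N5-C6 forms, C2-C6 breaks and C9-N5 breaks. The reacting atoms N5, C9, C2 and C6 make up a ring of four atoms at the transition state.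

The forecaster reasoned that a four-membered arrangement of this kind should be costly. It thought that two features would bring the cost down. The amino group on C9 was expected to stabilise positive charge that would develop there as N5 departs. The forecaster argued that the cyano carbon could take up the lone pair of N5 through its pi system. From both it inferred a barrier below what it would otherwise assign to four-centre fragmentations.

For the geometry, the forecaster assumed that the stabilised cation would allow C9-N5 to come apart readily, so it expected this bond to be strongly stretched. The new bond N5-C6 should, to the forecaster, remain rather long within the four-centre arrangement. The forecaster judged that a largely broken C9-N5, a partly made new bond and an energy-consuming reaction should place the transition state late.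

The saddle point and the energies are the RGD1 data set's: electronic energies at B3LYP-D3/TZVP in the gas phase, each side as the set optimised it, each molecule on its own. The set assigned the saddle point to this reaction with a trained classifier and reports no path followed from it at a DFT level. Bond orders (Wiberg, IAO basis) and IAO charges are ours, at B3LYP-D3(BJ)/def2-SVP on the set's geometries.

At the optimised saddle point the new bond shows an N5-C6 distance of 1.54 Å at the transition state. On this length, the forecast of 1.85 Å for N5-C6 came out 0.31 Å too long. The bond from the aminal carbon to the departing nitrogen has a C9-N5 distance of 2.18 Å. The forecast of 2.35 Å for C9-N5 came out 0.17 Å too long. The third changing bond of the ring has a C2-C6 distance of 1.63 Å.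

The energies come next. The calculation gives a reaction energy of 18.7 kcal/mol. For the back reaction it finds a reverse barrier of 40.5 kcal/mol above the separate products. In the forward direction there is a barrier above the reactant that comes to 59.2 kcal/mol. Regarding that height: the blind forecast of 68.0 kcal/mol for the barrier came out 8.8 kcal/mol too high.

What remains is how far each bond has come in bond order: N5-C6 stands at 66% of its change in bond order at the transition state, and C9-N5 stands at 67% of its change in bond order. For the carbon-carbon bond that breaks, C2-C6 stands at 27% of its change in bond order. Over the set, the three forming and breaking bonds have made 53% of their change in bond order on average. As to the position of the saddle point, the blind forecast that the transition state would be late does not hold: this is a central transition state.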